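`CC(C)O[C:9](=[CH2:4])[CH2:5][N+:3](C)(C)[O-:1]`

C4-O1 has to be made and C5-N3 has to be broken in this reaction: `CC(C)O[C:9](=[CH2:4])[CH2:5][N+:3](C)(C)[O-:1]>>CC(C)O[C:9]([CH2:4][O:1][N:3](C)C)=[CH2:5]`. As drawn, from left to right, this step is a [2,3]-Meisenheimer rearrangement of an allylic amine oxide. The reactant carries two formal charges: N3 is positive, and O1, bonded to it, is negative. N3 also bears two methyl groups, and its third carbon partner is C5, a methylene carbon. C5 is bonded to C9, and C9 is joined by a double bond to C4, a terminal methylene carbon. The three carbons C4, C9 and C5 make up the allyl unit, and its middle carbon, C9, carries an isopropoxy group through the ether oxygen. Along that unit, C4-C9 drops to a single bond and C9-C5 rises to a double bond. In the product, O1 is a neutral oxygen between C4 and N3, N3 is a neutral nitrogen bearing the two methyl groups, C4 is a methylene carbon bonded to C9, and C5 is the terminal methylene carbon. Nothing was optimised in a solvent model: the gas-phase geometries are kept, and the energy in such a model is computed on them as they are; each barrier stands above the reactant at its lowest located minimum; the level is B3LYP-D3(BJ)/def2-SVP throughout, and the kind of energy is electronic. This step's barrier stands at 13.8 kcal/mol in the gas phase and at 20.6 kcal/mol in a conductor-like polarizable continuum model of acetonitrile: the change of medium shifts the barrier by +6.8 kcal/mol. Among the steps counted for the class, 45 in all, the barrier shifts by a median of +4.3 kcal/mol, in eight of ten steps by +2.0 kcal/mol to +5.6 kcal/mol; this step is one of the counted; it lies above that span. Turning to a further step of this class, the estimate of the barrier in the conductor-like model of acetonitrile is the value in the gas phase plus 4.3 kcal/mol; that estimate has a margin of 2.3 kcal/mol (so far does the span reach from its median); the margin takes up the spread of the shift: how near a continuum model comes to a real solvent is another matter; at 2.3 kcal/mol the margin is over half of the median's 4.3 kcal/mol: the rule says which way the barrier shifts rather than how far. With this step's own numbers the rule reads 13.8 kcal/mol plus 4.3 kcal/mol, or 18.1 kcal/mol, beside 20.6 kcal/mol computed in the conductor-like model of acetonitrile, and that leaves 2.5 kcal/mol, outside the margin; the barrier in the gas phase, left as it is, lies 6.8 kcal/mol from the value computed in the conductor-like model of acetonitrile. B3LYP-D3(BJ)/def2-SVP puts this step's gas-phase barrier too low: on the same geometries ωB97M-V/def2-TZVP gives 27.2 kcal/mol.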